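`C[C@@H:1]1[S:7][CH:4]=[C:8]1c1ccccc1`

As drawn, the ring carbon C1 carries a methyl group and one hydrogen and is a stereocentre with a defined configuration, its neighbour C8 carries a phenyl group, and C4 carries one hydrogen, with the sulfur atom S7 set between C1 and C4. The step as drawn is `C[C@@H:1]1[S:7][CH:4]=[C:8]1c1ccccc1>>C/[CH:1]=[C:8](\c1ccccc1)[CH:4]=[S:7]`. As drawn, from left to right, this step is a four-electron ring opening of a 2H-thiete. The reactant, `C[C@@H:1]1[S:7][CH:4]=[C:8]1c1ccccc1`, is a four-membered ring of one sulfur and three carbon atoms, and the double bond of that ring joins C4 to C8. The product, `C/[CH:1]=[C:8](/[CH:4]=[S:7])c1ccccc1`, is an open chain with two double bonds, a thioaldehyde that ends in sulfur at one terminus and in the methyl group at the other. One sigma bond is gone on the product side: S7-C1 breaks, and the ring opens with it. No sigma bond appears between atoms that are unbonded in the reactant. Along the chain, S7-C4 rises to a double bond, C8-C1 rises to a double bond, and C4-C8 drops to a single bond. S7 is a terminal atom in the product, bound to C4 alone. The stereocentre at C1 is gone, and C1 is a doubly bonded carbon; the product is drawn with a defined geometry at C8-C1, the methyl group on C1 and the phenyl group on C8 standing on the same side of that double bond. Each reaction energy is the difference between the reactant and the product, each at its lowest located minimum: what the product side has, less what the reactant side has; the class is one in which one molecule becomes another; everything here is at B3LYP-D3(BJ)/def2-SVP in the gas phase, the geometries and harmonic frequencies too; each species counts as an ideal gas at 1 atm, 298.15 K. This step has an electronic reaction energy of -4.0 kcal/mol; in free energy it stands at -5.3 kcal/mol: a correction of -1.3 kcal/mol. The number of molecules stays the same, so translation and nearly all rotation carry over: the entropy term alone comes to -1.2 kcal/mol; the remaining -0.1 kcal/mol of the correction comes from zero-point energy and thermal enthalpy. Over all 14,077 computed steps in which one molecule becomes another, whatever their class, none larger than 26 non-hydrogen atoms, the corrections have their median at 0.0 kcal/mol; -1.7 kcal/mol to +2.8 kcal/mol holds four in five; for any such step of a class not counted here the electronic reaction energy stands as the estimate; margin 2.8 kcal/mol. The 52 steps counted for this class have their median correction at -0.9 kcal/mol, and four in five of the corrections lie between -1.5 kcal/mol and -0.2 kcal/mol; this step lies inside that range. To estimate the reaction energy in free energy of a further step of this class, take 0.9 kcal/mol off its electronic reaction energy and allow 0.7 kcal/mol (how far that range reaches from its median); both margins are on the correction between the two kinds of energy, neither on the level's own error. Here the rule by the count of molecules leaves -4.0 kcal/mol as it stands, and the calculation gives -5.3 kcal/mol: a gap of 1.3 kcal/mol, inside that rule's margin of 2.8 kcal/mol. By the class's median, -4.0 kcal/mol less 0.9 kcal/mol, the estimate for this step is -4.9 kcal/mol: a gap of 0.4 kcal/mol to the computed -5.3 kcal/mol, inside the class's margin of 0.7 kcal/mol; here the class's rule comes nearer.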